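Let us start with what we can draw on the board: `COC[C:6]1=[CH:2][CH2:3][S:7](=O)(=O)[C@H:5]1C`. We have a five-membered ring that holds one sulfur, S7, and four carbons. S7 carries its two oxygens and is bonded to C3 and to C5. C3 is a methylene group. C5 bears a hydrogen and a methyl group, and it is a stereocentre as drawn. Next to C5 stands C6, which carries the methoxymethyl group and is joined by the ring's double bond to C2. C2 has one hydrogen and links on to C3.

Now we write the whole change across the board: `COC[C:6]1=[CH:2][CH2:3][S:7](=O)(=O)[C@H:5]1C>>COC/[C:6]([CH:2]=[CH2:3])=[CH:5]/C.O=[S:7]=O`. C3-S7 breaks and C5-S7 breaks. The sulfur leaves as `O=S=O`. Among the four carbons that remain, C3-C2 rises to a double bond, C6-C5 rises to a double bond and C2-C6 drops to a single bond. Where is the fork? The same two bonds break on both paths, and the paths go by the name of their alkene: the E-alkene path ends in `[CH2:3]=[CH:2]/[C:6](=[CH:5]\C)COC`, the Z-alkene path in `[CH2:3]=[CH:2]/[C:6](=[CH:5]/C)COC`. The difference lies in the geometry about C5 and C6, in where the methyl group on C5 ends up.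

The forecaster mistakenly pictured C3 and C5 turning in the same sense as the bonds to sulfur stretch; in thermal loss of sulfur dioxide from such a ring they turn in opposite senses. It reasoned, wrongly, that the methyl group on C5 would swing outward on the way to the E-alkene, away from C2 and its hydrogen; methoxymethyl outranks vinyl at C6, so the E-alkene has that methyl group cis to C2 and forms by the inward turn. The forecaster also wrongly held that on the way to the Z-alkene the methyl group would turn inward, into the room taken by the hydrogen on C2; on that path it turns outward, and an inward turn would instead crowd a hydrogen on C3. The forecaster argued that the supposed inward turn on the Z-alkene path would raise the barrier. The forecaster judged that the methoxymethyl group on C6 and the departing sulfur dioxide would not tell the two paths apart. The forecaster expected that the E-alkene path would have the lower barrier, and it guessed a size for the gap.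

Barriers are counted from the reactant at its lowest located minimum; unless something else is named they are given in electronic energy, in the gas phase, at ωB97M-V/def2-TZVP//B3LYP-D3(BJ)/def2-SVP. On the ordering of the two paths, the blind forecast that the E-alkene path would have the lower barrier does not hold: the barrier in electronic energy above the reactant at its lowest located minimum at ωB97M-V/def2-TZVP//B3LYP-D3(BJ)/def2-SVP in the gas phase on the Z-alkene path, 34.3 kcal/mol, is lower than that on the E-alkene path, 39.7 kcal/mol. The blind forecast of 5.0 kcal/mol for the gap by which the E-alkene path would lie below the other, both barriers taken in electronic energy above the reactant at its lowest located minimum at ωB97M-V/def2-TZVP//B3LYP-D3(BJ)/def2-SVP in the gas phase, came out 10.4 kcal/mol too large. The Z-alkene path is favoured over the E-alkene path, of the paths computed, and the barrier in electronic energy above the reactant at its lowest located minimum at ωB97M-V/def2-TZVP//B3LYP-D3(BJ)/def2-SVP in the gas phase of the Z-alkene path lies 5.4 kcal/mol below that of the E-alkene path.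

Now we walk each path up to its saddle point, and we ask how far the two carbon-sulfur bonds have come there. The charges are IAO charges and the bond orders are of Wiberg's kind, in the IAO basis, at B3LYP-D3(BJ)/def2-SVP. On the E-alkene path, C3-S7 has made 59% of its change in bond order at the E-alkene transition state, and C5-S7 has made 60% of its change in bond order. Read as a pair, at the E-alkene transition state, C5-S7 and C3-S7 are about equally far along. Where on the path do the saddle points stand? The transition state is central in both paths.

Next we set the Z-alkene path beside the E-alkene path, one bond at a time. For the bond to the methylene carbon, the share of its change in bond order that C3-S7 has made at the Z-alkene transition state, 49%, is smaller than that at the E-alkene transition state, 59%. For the bond to the carbon with the methyl group, the share of its change in bond order that C5-S7 has made at the E-alkene transition state, 60%, and that at the Z-alkene transition state, 64%, are about the same.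

What about the charges on the atoms that part company? At sulfur, the charge on S7 at the Z-alkene transition state, 1.50 e, is more positive than that at the E-alkene transition state, 1.47 e. At the methylene carbon, the charge on C3 at the Z-alkene transition state, -0.34 e, is more negative than that at the E-alkene transition state, -0.31 e. C5 shows a charge of -0.15 e on C5 at the E-alkene transition state and a charge of -0.13 e on C5 at the Z-alkene transition state.

What about the two sides of the reaction? The reaction energy in electronic energy between the separate, relaxed molecules of the two sides at ωB97M-V/def2-TZVP//B3LYP-D3(BJ)/def2-SVP in the gas phase on the E-alkene path, 20.0 kcal/mol, and that on the Z-alkene path, 20.3 kcal/mol, are about the same. We finish with one further pair of barriers, where the barrier in electronic energy above the reactant at its lowest located minimum at B3LYP-D3(BJ)/def2-SVP in the gas phase on the E-alkene path, 23.5 kcal/mol, is higher than that on the Z-alkene path, 19.6 kcal/mol.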